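`C[C:7](C)([O:8]N)[C:3](C)(N)[CH3:1]`

Which groups sit on the reacting atoms as drawn? C3 bears the methyl carbon C1, another methyl group and an amino group; its neighbour C7 bears two methyl groups and O8, which carries an amino group of its own: `C[C:7](C)([O:8]N)[C:3](C)(N)[CH3:1]>>C[C:7](C)([CH3:1])[C@:3](C)(N)[O:8]N`.

The steps classed with this one are steps that start from one molecule, taken from two public data sets and computed anew; they share one pattern of bonds with it: a carbon-carbon bond forms, a carbon-oxygen bond forms, a carbon-carbon bond breaks and a carbon-oxygen bond breaks. Of a structure only the changing bonds, and which of them have an atom in common, decide on membership; 10 non-hydrogen atoms is the largest member's size.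

What kind of molecule starts the step? The reactant is one neutral open-chain molecule, with no ring and no multiple bond. C3 and C7 are bonded to each other, and each of them has four non-hydrogen neighbours. One nitrogen stands directly on carbon, at C3; the other stands on oxygen, at O8.

Which bonds change, and between which atoms? Two bonds break and two form. C3-C1 breaks and C7-C1 forms, which gives the methyl carbon C1 a new partner in C7. C7-O8 breaks and C3-O8 forms, which gives O8 a new partner in C3. The methyl group and the oxygen group trade carbons. At the saddle point, C1, C3, O8 and C7 form a ring of four atoms.

What is new in the product, `C[C:7](C)([CH3:1])[C@:3](C)(N)[O:8]N`? C7 now bears three methyl groups. C3, which had two methyl groups in the reactant, now bears four different groups and is drawn with a defined configuration.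

The two barriers are taken from the minimum at the reactant end of the path; one level serves throughout, B3LYP-D3(BJ)/def2-SVP, for geometries and harmonic frequencies too; free energies are for an ideal gas at 1 atm, 298.15 K; in this class one molecule passes through the saddle point. Zero-point energy, thermal enthalpy and entropy all change on the way up; the first two changes, and minus the temperature times the third, make the electronic barrier a free energy of activation. For this step the calculation gives 77.4 kcal/mol in electronic energy and 72.4 kcal/mol in free energy: its correction is -5.0 kcal/mol. -1.4 kcal/mol is the entropy term by itself: translation and nearly all rotation of the single molecule carry through to the saddle point unchanged.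

-4.9 kcal/mol is the median correction over 92 of the class's steps, and -6.5 kcal/mol to -2.4 kcal/mol holds four in five of them; the step told here lies inside that range. Taking 4.9 kcal/mol off the electronic barrier of each of these steps gave the one in free energy to within 2.5 kcal/mol in at least four cases in five: the margin to keep. Tried on this step: 77.4 kcal/mol with 4.9 kcal/mol taken off comes to 72.5 kcal/mol; the calculation gives 72.4 kcal/mol: 0.1 kcal/mol off, inside the margin. With the geometries unchanged, a better level, ωB97M-V/def2-TZVP, gives this step an electronic barrier of 84.8 kcal/mol.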